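`[H]/N=C1\OC[C@@H:7]1[OH:9]`

Student: When this hydroxy compound gives off a molecule of hydrogen, how do the three bonds change along the way, and how high is the climb?

Tutor: Start with the ring of atoms in which everything happens. It has four members: C7, O9, H9 and H7. In the reactant `[H]/N=C1\OC[C@@H:7]1[OH:9]` the carbon C7 carries the hydrogen H7 and the hydroxyl oxygen O9, and O9 carries H9. So three sides of that small ring are bonds already, and the fourth side, between the two hydrogens, is open. The products are `[H][H]` and `[H]/N=C1\OC[C:7]1=[O:9]`. Reading one side against the other gives the list of changes. H9-H7 forms. C7-H7 breaks. O9-H9 breaks. O9-C7 rises to a double bond, and a carbonyl group now stands where the hydroxyl group was. The remainder of the molecule, with its ether oxygen and its imine group, is drawn the same on both sides.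

That leaves several things open. Where do the four atoms stand at the start of the stretch in which the bonds change? Where on that stretch does the transition state lie? How do the two breaking bonds compare with the new one there? And how high is the barrier?

Two conventions come first. For the bonds, bond orders are Wiberg bond orders in the IAO basis and charges are IAO charges. For the energies, unless something else is named, an energy here is an electronic energy at B3LYP-D3(BJ)/def2-SVP in the gas phase, and a barrier is counted from the minimum at the reactant end of the path.

Now follow the path from the reactant end. Look at the gap between the two hydrogens and at the two bonds that hold them: the calculation gives that at 2% of the stretch of the path in which the bonds change the electronic energy at B3LYP-D3(BJ)/def2-SVP in the gas phase is 41.6 kcal/mol above the minimum at the reactant end of the path, with H9-H7 at 1.46 Å (bond order 0.01), C7-H7 at 1.23 Å (0.87), O9-H9 at 1.01 Å (0.76).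

The next thing to locate is the top of the path. According to the calculation, the transition state comes at 42% of the stretch of the path in which the bonds change, and judged by how far the bond changes have come, the transition state is central. How do the three bonds stand relative to one another at that point? The calculation finds that at the transition state, H9-H7 is less advanced than C7-H7, and that at the transition state, H9-H7 is less advanced than O9-H9. Does the path pause anywhere between the two ends? The calculation finds that the path runs in one stage.

Go on past the top and look at the same three distances again, above all at the pair of hydrogens: the calculation gives that at 54% of the stretch of the path in which the bonds change the electronic energy at B3LYP-D3(BJ)/def2-SVP in the gas phase is 87.7 kcal/mol above the minimum at the reactant end of the path, with H9-H7 at 0.90 Å (bond order 0.45), C7-H7 at 1.54 Å (0.21), O9-H9 at 1.50 Å (0.05).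

Each bond also has a midpoint of its own on the path. In the calculation O9-H9 reaches half of its change at 29% of the stretch of the path in which the bonds change, C7-H7 reaches half of its change at 38% of that stretch, and H9-H7 reaches half of its change at 57% of that stretch.

What remains is your question about the height. For the path itself the calculation gives a barrier of 92.5 kcal/mol in electronic energy above the minimum at the reactant end of the path at B3LYP-D3(BJ)/def2-SVP in the gas phase. On the same geometries the calculation gives a barrier of 95.6 kcal/mol in electronic energy above the minimum at the reactant end of the path at ωB97M-V/def2-TZVP//B3LYP-D3(BJ)/def2-SVP in the gas phase.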